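`C[C:9]1=[CH:7][CH2:10][S:1](=O)(=O)[CH2:3][CH:6]=[C:8]1c1cc(F)cc(F)c1`

Bonds to break: C10-S1 and C3-S1, the two links from sulfur to carbon in `C[C:9]1=[CH:7][CH2:10][S:1](=O)(=O)[CH2:3][CH:6]=[C:8]1c1cc(F)cc(F)c1>>C/[C:9]([CH:7]=[CH2:10])=[C:8](\c1cc(F)cc(F)c1)[CH:6]=[CH2:3].O=[S:1]=O`. Bonds to make between atoms that start apart: none, and every other change lies among carbon-carbon bonds already drawn.

The step drawn here, read from left to right, is a cheletropic loss of sulfur dioxide from a 2,7-dihydrothiepine 1,1-dioxide to a hexa-1,3,5-triene whose middle double bond is cis along the chain. In the triene that forms, the chain runs cis through the middle double bond, so the two other groups on that bond, one of them a methyl group, stand cis to each other; whether the bond is labelled E or Z depends only on the priority ranks of its groups.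

The reactant is one seven-membered ring of six carbons and one sulfur, and going round from sulfur it reads S1, C3, C6, C8, C9, C7, C10, and back to S1. S1 carries two oxygen atoms beside its two ring carbons. C3 and C10 are methylene carbons, and C6 and C7 each bear one hydrogen. The ring has two carbon-carbon double bonds, C6-C8 and C7-C9, joined through the single bond C8-C9. C8 carries a phenyl group with a fluorine atom at both meta positions, and C9 carries a methyl group.

With C10-S1 and C3-S1 broken, the ring is open and S1 departs with its two oxygen atoms as a separate small molecule. On the C10 side of the chain, C10-C7 rises to a double bond and C7-C9 drops to a single bond. On the C3 side, C6-C3 rises to a double bond and C8-C6 drops to a single bond. Between these, C9-C8 rises to a double bond. In the open chain, C3 and C10 are terminal methylene ends, each bonded to one carbon, and S1 is bonded to oxygen alone.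

The two barriers are taken from the reactant at its lowest located minimum; one level serves throughout, B3LYP-D3(BJ)/def2-SVP, for geometries and harmonic frequencies too; free energies are for an ideal gas at 1 atm, 298.15 K; in this class one molecule passes through the saddle point. The Gibbs free energy of activation is the electronic barrier plus the changes in zero-point energy and thermal enthalpy, plus the entropy term, which is minus the temperature times the change in entropy. This step's barrier is 23.2 kcal/mol in electronic energy and 18.6 kcal/mol in free energy: a correction of -4.6 kcal/mol. Among 109 steps of this class the correction runs from -4.7 kcal/mol to -3.1 kcal/mol in four cases of five, with -4.0 kcal/mol as its median; the step told here lies inside that range. To estimate a further step of this class, take 4.0 kcal/mol off its electronic barrier and expect to be within 0.9 kcal/mol, as for at least four in five counted steps. Tried on this step: 23.2 kcal/mol with 4.0 kcal/mol taken off comes to 19.2 kcal/mol; the calculation gives 18.6 kcal/mol: 0.6 kcal/mol off, inside the margin. With the geometries unchanged, a better level, ωB97M-V/def2-TZVP, gives this step an electronic barrier of 40.2 kcal/mol.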